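The drawing comes first: `O=[N+]([O-])c1ccc(-[c:3]2[o:4][c:2](=O)[s:6][n:7]2)cc1>>O=[C:2]=[O:4].O=[N+]([O-])c1ccc([C:3]#[N+:7][S-:6])cc1`. A phenyl ring sits on C3, and that phenyl ring carries a nitro group at the position opposite its link to C3. C3 itself belongs to a five-membered ring, where its two neighbours are O4 and N7. The other carbon of this ring, C2, holds a carbonyl oxygen outside the ring and is joined within the ring to O4 and S6. S6 has N7 as its second ring neighbour. None of the five ring atoms carries a hydrogen, and the phenyl ring on C3 is the one carbon substituent on the ring.

This is a fragmentation: one molecule goes in, two come out, and no bond forms between atoms that were apart. Two ring bonds break, C3-O4 and S6-C2, and the ring falls into two pieces. One piece is carbon dioxide, made of C2, O4 and the carbonyl oxygen, and in it C2-O4 rises to a double bond. The other piece is an open chain that ends in S6: C3 now has a triple bond to N7, N7 bears a positive charge, and S6 bears a negative charge.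

A card (the numbers of one class's reactions, counted together) of this reaction's class rests on 30 reactions that we have computed ourselves; each is, as drawn, a loss of carbon dioxide from a 1,3,4-oxathiazol-2-one to a nitrile sulfide; without exception they start from a 1,3,4-oxathiazol-2-one with an aryl, hetaryl, alkyl or substituted alkyl group at position 5. Electronic energies throughout, at ωB97M-V/def2-TZVP//B3LYP-D3(BJ)/def2-SVP in the gas phase; barriers are measured from the minimum at the reactant end of the path. On the card the middle eight tenths of the barriers run from 38.6 kcal/mol to 43.3 kcal/mol, around a median of 42.1 kcal/mol. On its own members, one left out at a time, the card's estimate errs by 1.7 kcal/mol on the mean and stays within two kcal/mol for 70% of them. For this reaction, left out of the count, the card says 42.0 kcal/mol. Computed for this reaction itself, the barrier is 43.5 kcal/mol. Against the card's middle eight tenths this barrier lies over the span's upper end. At 1.5 kcal/mol too low, the estimate's miss is about as large as the card's mean error of 1.7 kcal/mol. At the saddle point, C3-O4 measures 2.01 Å to 2.05 Å in eight of ten of the card's reactions, 2.04 Å by the card's estimate and 2.02 Å in the calculation; S6-C2 measures 2.18 Å to 2.25 Å in eight of ten of the card's reactions, 2.21 Å by the card's estimate and 2.24 Å in the calculation.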